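`C[n:5]1[n:7][n:1][c:8](CC(F)F)[n:4]1`

The bonds to watch are C8-N1, N5-N7, C8-N4 and N7-N1 in `C[n:5]1[n:7][n:1][c:8](CC(F)F)[n:4]1>>C[N-:5][N+:4]#[C:8]CC(F)F.[N:7]#[N:1]`. The step drawn here, read from left to right, is a loss of dinitrogen from a 2,5-disubstituted tetrazole to a nitrile imine. The starting material, `C[n:5]1[n:7][n:1][c:8](CC(F)F)[n:4]1`, is a single five-membered ring of four nitrogens and one carbon. Going round it from the nitrogen with the methyl group, N5 is joined to N7, N7 to N1, N1 to C8, C8 to N4, and N4 back to N5. N5 carries the methyl group. C8, the one ring carbon, carries a difluoroethyl side chain: a methylene group attached to the ring, then a carbon with two fluorines and a hydrogen. N7, N1 and N4 carry nothing beyond their ring neighbours. No bond in the methyl group or in the side chain changes as drawn. Two ring bonds break, C8-N1 and N5-N7. These are the two bonds that tie the pair N7 and N1 to the rest of the ring, so cutting both opens the ring and splits the molecule into two parts. Nothing new joins atoms that stood apart in the ring. The pair N7 and N1 departs as dinitrogen, `[N:7]#[N:1]`, where N7-N1 is drawn as a triple bond. The other part is the open chain `C[N-:5][N+:4]#[C:8]CC(F)F`, in which the link between N5 and N4 stays. There C8-N4 is drawn as a triple bond, N4 bears a formal positive charge, and N5 bears a formal negative charge beside its methyl group. C8 keeps its side chain. On geometries from B3LYP-D3(BJ)/def2-SVP throughout: electronic energies in the gas phase, with barriers from the reactant at its lowest located minimum. Between B3LYP/def2-SVP and B3LYP-D3(BJ)/def2-SVP this step's barrier moves by -0.1 kcal/mol: from 45.7 kcal/mol to 45.6 kcal/mol. The 125 steps of its class computed alike show 0.0 kcal/mol in the median for that change, eight of ten between -0.5 kcal/mol and +0.2 kcal/mol: this step lies inside that span. A small median move, 0.0 kcal/mol: on a next step of this class computed alike allow for 0.5 kcal/mol around the barrier at B3LYP/def2-SVP with the median added: so near the sum came to the barrier at B3LYP-D3(BJ)/def2-SVP in eight of ten or more of these steps. Held against this step: the sum, 45.7 kcal/mol, lies 0.1 kcal/mol from the barrier at B3LYP-D3(BJ)/def2-SVP, 45.6 kcal/mol: inside the allowance.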